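A forecaster working blind could see the two structures, the bonds that change, the level of theory and the medium; it could see no number of the calculation. The reaction as drawn is `[CH2:1]=[NH+:7][CH2-:2].CC(C)(C)[CH:6]=[CH2:3]>>CC(C)(C)[C@H:6]1[CH2:2][NH:7][CH2:1][CH2:3]1`. As drawn, from left to right, this step is a 1,3-dipolar cycloaddition of an azomethine ylide to an alkene. Partner A is `[CH2:1]=[NH+:7][CH2-:2]`, which bears C1, C2 and N7, and partner B is `[CH2:3]=[CH:6]C(C)(C)C`, which bears C3 and C6.

In partner A, N7 links C1 and C2. C1-N7 is drawn as a double bond, N7 bears a formal positive charge and C2 a formal negative charge. Both carbons of partner A carry two hydrogens, and N7 carries one. In partner B, C3 is the terminal methylene carbon of the double bond to C6, and C6 carries the tert-butyl group. Two bonds form, C1-C3 and C2-C6. C1-N7 drops to a single bond, and C3-C6 drops to a single bond. The product is a saturated ring of five atoms, C1, N7, C2, C6 and C3, with the tert-butyl group on C6.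

From these structures the forecaster reasoned that partner A would be very reactive toward even a plain alkene. The forecaster argued that partner A had no stabilizing groups, and that the intrinsic barrier should be low. The forecaster judged that the tert-butyl group would give partner B no strong electronic bias. The forecaster expected the size of that group to hold back the bond forming at C6. C2-C6 should stay further out at the transition state, and C1-C3 should reach a normal partly formed distance at the unsubstituted end. The forecaster reasoned that a very reactive partner A and a strongly exothermic step would bring the transition state early. Both bonds should be long there, and both partners should be only modestly distorted. The free-energy cost above the complex should consist of residual entropy loss, the distortion of the two partners and a penalty for the tert-butyl group.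

How far apart are the reacting carbons at the saddle point? The optimised structure has C1-C3 measuring 2.47 Å at the transition state. The forecast of 2.22 Å for C1-C3 turned out 0.25 Å too short. The second new bond shows C2-C6 measuring 2.54 Å. The forecast of 2.50 Å for C2-C6 turned out 0.04 Å too short, which counts as a hit. C1-C3 at the transition state, 2.47 Å, is shorter than C2-C6, 2.54 Å. For scale, the finished ring has C1-C3 measuring 1.54 Å at the product end of the path and C2-C6 measuring 1.56 Å.

Bonding comes next, and a definition with it. By bond order is meant the Wiberg bond order in the IAO basis, by charge the IAO charge, at B3LYP-D3(BJ)/def2-SVP. The two new bonds show a C1-C3 bond order of 0.26 at the transition state and a C2-C6 bond order of 0.24. The same structure has a C1-N7 bond order of 1.35, a C3-C6 bond order of 1.69 and an N7-C2 bond order of 1.34. C1-C3 has made 26% of its change in bond order, and C2-C6 has made 25% of its change in bond order. On average the two forming bonds stand at 25% of their change in bond order. The calculation assigns a synchronicity of 0.98 at the transition state. C1-C3 and C2-C6 are about equally far along at the transition state. The blind forecast that the transition state would be early holds: the saddle point is early.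

Which way does charge move between the partners? Partner A has given up 0.11 e of charge at the transition state, and partner B has taken up 0.11 e of charge at the transition state. At one terminus of partner A the path has C1 with a charge of -0.38 e at the reactant end of the path and then C1 with a charge of -0.29 e at the transition state. The other terminus has C2 with a charge of -0.37 e at the reactant end of the path and then C2 with a charge of -0.31 e at the transition state. On partner B the terminal carbon has C3 with a charge of -0.31 e at the reactant end of the path and then C3 with a charge of -0.32 e at the transition state. Its neighbour with the tert-butyl group has C6 with a charge of -0.11 e at the reactant end of the path and then C6 with a charge of -0.16 e at the transition state.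

Energies come next. Unless the sentence names something else, read every energy as free energy (harmonic, 1 atm) at PBE0-D3(BJ)/def2-TZVP on geometries from B3LYP-D3(BJ)/def2-SVP in the gas phase and every barrier as measured from the complex of the two partners. The frontier orbitals of the two partners come first. Partner A has the HOMO of partner A at -4.3 eV at B3LYP-D3(BJ)/def2-SVP and the LUMO of partner A at 0.1 eV at B3LYP-D3(BJ)/def2-SVP. Partner B has the HOMO of partner B at -7.0 eV at B3LYP-D3(BJ)/def2-SVP and the LUMO of partner B at 0.4 eV at B3LYP-D3(BJ)/def2-SVP. The gap from the HOMO of partner B to the LUMO of partner A at B3LYP-D3(BJ)/def2-SVP, 7.1 eV, is larger than the gap from the HOMO of partner A to the LUMO of partner B at B3LYP-D3(BJ)/def2-SVP, 4.7 eV.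

Each partner must also change shape on the way to the saddle point. The electronic distortion energy of partner A at B3LYP-D3(BJ)/def2-SVP in the gas phase, 5.7 kcal/mol, and that of partner B, 6.2 kcal/mol, are about the same. Against that cost stands an electronic interaction energy of -12.3 kcal/mol between the two distorted partners at the transition state at B3LYP-D3(BJ)/def2-SVP in the gas phase. For the step as a whole, the calculation arrives at a reaction energy that comes to -57.3 kcal/mol between the minima at the two ends of the path, in free energy (harmonic, 1 atm) at PBE0-D3(BJ)/def2-TZVP//B3LYP-D3(BJ)/def2-SVP in the gas phase.

The height of the saddle point remains. With the saddle point and the minima on both sides kept as optimised at B3LYP-D3(BJ)/def2-SVP, the barrier in free energy (harmonic, 1 atm) above the complex of the two partners in the gas phase comes to 9.0 kcal/mol at B3LYP-D3(BJ)/def2-SVP, 8.1 kcal/mol at PBE0-D3(BJ)/def2-SVP, 10.3 kcal/mol at ωB97M-V/def2-TZVP, 11.7 kcal/mol at ωB97X-D/def2-TZVP and 9.0 kcal/mol at PBE0-D3(BJ)/def2-TZVP. The blind forecast of 15.0 kcal/mol for the barrier in free energy (harmonic, 1 atm) above the complex of the two partners at PBE0-D3(BJ)/def2-TZVP//B3LYP-D3(BJ)/def2-SVP in the gas phase turned out 6.0 kcal/mol too high.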